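The single change between the two reactions lies on the aromatic ring: the 2-chlorophenyl member carries chlorine on the ring carbon next to the one bearing the methylene group, and the 4-fluorophenyl member carries fluorine on the ring carbon opposite it. Everything else in the two structures is alike. The 2-chlorophenyl member reacts as `Clc1ccccc1C[S@@H+:8][SiH2-:2]>>Clc1ccccc1C[S:8][SiH3:2]`, and the 4-fluorophenyl member as `Fc1ccc(C[S@H+:8][SiH2-:2])cc1>>Fc1ccc(C[S:8][SiH3:2])cc1`.

In each drawing H8 sits on S8 in the reactant and on Si2 in the product: Si2-H8 forms and S8-H8 breaks in the same step. Neither halogen stands on an atom that gains or loses a bond, nor on a neighbour of one. Counted along the bonds, chlorine stands four bonds from S8 and fluorine six, with the methylene carbon between the ring and the reacting atoms.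

What does a change at that distance do to the barrier? What happens at each saddle point, and where does each step end? The setting, unless another is named: electronic energy, ωB97M-V/def2-TZVP//B3LYP-D3(BJ)/def2-SVP, the gas phase, with a barrier measured from the reactant at its lowest located minimum. For this pair, going from the 4-fluorophenyl member to the 2-chlorophenyl member raises the barrier in electronic energy above the reactant at its lowest located minimum at ωB97M-V/def2-TZVP//B3LYP-D3(BJ)/def2-SVP in the gas phase by 2.1 kcal/mol, from 19.2 kcal/mol to 21.3 kcal/mol.

The transition states come next. By bond order is meant the Wiberg bond order in the IAO basis, at B3LYP-D3(BJ)/def2-SVP. S8 is the reacting atom joined to the methylene carbon. The bond to ask about next is therefore S8-H8, and then Si2-H8. How far has each come at the saddle point, and how evenly do the two change? The two members are about the same in the mean share of their change in bond order that the two forming and breaking bonds have made, the share of its change in bond order that Si2-H8 has made, the share of its change in bond order that S8-H8 has made and the synchronicity, all at the transition state.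

Within each member, the two bonds can be set against each other: Si2-H8 and S8-H8 are about equally far along at the transition state of the 2-chlorophenyl member, and Si2-H8 and S8-H8 are about equally far along at the transition state of the 4-fluorophenyl member. As for the position on the path, the transition state is central in both members.

The step ends in a neutral molecule, for the 2-chlorophenyl member `[SiH3]SCc1ccccc1Cl` and for the 4-fluorophenyl member `Fc1ccc(CS[SiH3])cc1`. How do the two end points compare? In the calculation, the reaction energy in electronic energy between the reactant and the product, each at its lowest located minimum at ωB97M-V/def2-TZVP//B3LYP-D3(BJ)/def2-SVP in the gas phase for the 2-chlorophenyl member, -43.8 kcal/mol, is higher than that for the 4-fluorophenyl member, -45.6 kcal/mol.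

The barriers can also be read at the level of the optimised geometries, where the barrier in electronic energy above the reactant at its lowest located minimum at B3LYP-D3(BJ)/def2-SVP in the gas phase for the 2-chlorophenyl member, 17.3 kcal/mol, is higher than that for the 4-fluorophenyl member, 15.9 kcal/mol.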